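I start from the drawing: `FC(F)[CH2:1][OH:9].FC(F)[C:4](c1ccncc1)=[O:6]>>FC(F)[CH:1]=[O:9].FC(F)[C@H:4](c1ccncc1)[OH:6]`. The forecaster thought that one ring of atoms would carry both hydrogens across. The step drawn here, read from left to right, is an uncatalysed transfer of two hydrogens from an alcohol to a carbonyl group. Partner A is `[OH:9][CH2:1]C(F)F`, which bears C1, O9, H1 and H9, and partner B is `[O:6]=[C:4](c1ccncc1)C(F)F`, which bears C4 and O6.

I read the drawing atom by atom. C1 carries O9, H1 and a difluoromethyl group. C4 carries O6, a difluoromethyl group and a pyridine ring. H1 must leave C1 and end on C4. H9 must leave O9 and end on O6. So two bonds form, H1-C4 and H9-O6. Two bonds break, H1-C1 and O9-H9. C1-O9 rises to a double bond, and C4-O6 drops to a single bond. I commit to that inventory and move on.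

The forecaster reasoned that the difluoromethyl groups would leave the two halves nearly matched. It judged that the step would be close to thermoneutral. It reasoned that no metal or acid would be there to pre-polarise the carbonyl. The forecaster argued that two neutral molecules would have to enter a tight ring and develop charge separation at the saddle point. The forecaster concluded that this cost would set the barrier above the complex. For H9 it expected near-even sharing between O9 and O6. It reasoned that the two oxygens would have similar basicity once the hydride had partly moved. It expected H9-O6 to be slightly shorter than O9-H9 at the saddle point. It inferred that the proton would stand a bit past the midpoint. It reasoned that near thermoneutrality and synchronous motion should place the transition state centrally between the two ends.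

Now I turn to the calculation. I fix the terms: the level is ωB97M-V/def2-TZVP//B3LYP-D3(BJ)/def2-SVP in the gas phase, the energies are given in electronic energy and a barrier is counted from the complex of the two partners, unless something else is named. The step carries a 7.5 kcal/mol reaction energy at ωB97M-V/def2-TZVP//B3LYP-D3(BJ)/def2-SVP in the gas phase, in electronic energy, between the minima at the two ends of the path. At this level and between these minima, the step lies further uphill than the forecaster's guess of near thermoneutrality.

Now the climb. On the geometries optimised at B3LYP-D3(BJ)/def2-SVP, the saddle point's and those of the minima on both sides, the barrier in electronic energy above the complex of the two partners in the gas phase comes to 33.0 kcal/mol at B3LYP-D3(BJ)/def2-SVP, 35.8 kcal/mol at B3LYP-D3(BJ)/def2-TZVP, 32.1 kcal/mol at PBE0-D3(BJ)/def2-TZVP, 37.7 kcal/mol at ωB97X-D/def2-TZVP and 38.6 kcal/mol at ωB97M-V/def2-TZVP. The blind forecast of 33.0 kcal/mol for the barrier in electronic energy above the complex of the two partners at ωB97M-V/def2-TZVP//B3LYP-D3(BJ)/def2-SVP in the gas phase came out 5.6 kcal/mol too low.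

I go to the geometry of the saddle point and start with H9 on O6. The path ends with an H9-O6 distance of 0.97 Å at the product end of the path, and the saddle point has an H9-O6 distance of 1.15 Å at the transition state. The forecast of 1.17 Å for H9-O6 came out 0.02 Å too long, which counts as a hit.

Now the bond that H9 leaves. The path opens with an O9-H9 distance of 0.98 Å at the reactant end of the path, and the saddle point has an O9-H9 distance of 1.24 Å at the transition state. The forecast of 1.24 Å for O9-H9 came out exactly right, which counts as a hit.

H1 is my next concern. The path opens with an H1-C1 distance of 1.11 Å at the reactant end of the path. Next comes an H1-C1 distance of 1.33 Å at the transition state, with an H1-C4 distance of 1.36 Å. The journey of H1 ends with an H1-C4 distance of 1.11 Å at the product end of the path.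

Distances are settled, so I look at the bonding itself. Bond orders are Wiberg bond orders in the IAO basis and charges are IAO charges, at B3LYP-D3(BJ)/def2-SVP. Among the bonds that break, the bond order of H1-C1 at the transition state, 0.47, is larger than that of O9-H9, 0.38. Among the bonds that form, the bond order of H1-C4 at the transition state, 0.44, and that of H9-O6, 0.49, are about the same. The two carbon-oxygen bonds show a C1-O9 bond order of 1.35 at the transition state and a C4-O6 bond order of 1.27.

Where does the charge go? Partner A has given up 0.20 e of charge at the transition state, and partner B has taken up 0.20 e of charge at the transition state. I check this atom by atom. C1 has -0.06 e on C1 at the reactant end of the path and 0.10 e on C1 at the transition state. O9 has -0.55 e on O9 at the reactant end of the path and -0.46 e on O9 at the transition state. C4 has 0.34 e on C4 at the reactant end of the path and 0.23 e on C4 at the transition state. O6 has -0.37 e on O6 at the reactant end of the path and -0.46 e on O6 at the transition state.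

How far has each bond come? For the bonds at H1, H1-C4 has made 48% of its change in bond order, and H1-C1 has made 50% of its change in bond order. For the bonds at H9, H9-O6 has made 56% of its change in bond order, and O9-H9 has made 55% of its change in bond order. Around H1, H1-C1 and H1-C4 are about equally far along at the transition state. Around H9, the same question gets this reply: at the transition state, H9-O6 and O9-H9 are about equally far along. Of the bonds that form, along the path H9-O6 and H1-C4 change together. I check the profile as well: the path has a single stage.

One question remains: where does the saddle point stand? On average the four forming and breaking bonds stand at 52% of their change in bond order at the transition state. The blind forecast that the transition state would be central holds: the saddle point is central.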